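`C[BH-:5](C)[O+:2]=[CH:9]Cc1ccc(C(F)(F)F)cc1`

What sits on the reacting atoms? B5 bears two methyl groups and H5, carries a formal negative charge and is bonded to O2. O2 carries a formal positive charge and is double-bonded to C9. C9 bears one methylene group, which leads to a benzene ring with a trifluoromethyl group at the opposite ring position.

What changes between the two sides? The step as drawn is `C[BH-:5](C)[O+:2]=[CH:9]Cc1ccc(C(F)(F)F)cc1>>C[B:5](C)[O:2][CH2:9]Cc1ccc(C(F)(F)F)cc1`. H5-C9 forms, B5-H5 breaks, and C9-O2 drops to a single bond. On the right, B5 keeps its two methyl groups and its link to O2, and both formal charges are gone.

The step drawn here, read from left to right, is a hydride shift from boron to carbon in the Lewis adduct of a borane and a carbonyl compound.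

What might one foresee from these structures alone? The forecaster reasoned that the two methyl groups would make the hydride on B5 readily delivered. It reasoned that the trifluoromethyl group would keep C9 strongly electrophilic. The forecaster concluded that a shift within such a polarized complex should come easily. The forecaster expected a great release of energy, because the charges would cancel and a strong H5-C9 bond would replace a weak B5-H5 bond.

How high is the climb? Unless something else is named, an energy here is an electronic energy at ωB97M-V/def2-TZVP on geometries from B3LYP-D3(BJ)/def2-SVP in the gas phase, and a barrier is counted from the reactant at its lowest located minimum. The calculation finds a barrier in electronic energy above the reactant at its lowest located minimum at ωB97M-V/def2-TZVP//B3LYP-D3(BJ)/def2-SVP in the gas phase that comes to 9.8 kcal/mol. The blind forecast of 8.0 kcal/mol for the barrier in electronic energy above the reactant at its lowest located minimum at ωB97M-V/def2-TZVP//B3LYP-D3(BJ)/def2-SVP in the gas phase lies 1.8 kcal/mol under the calculated value and counts as a hit.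

Does the starting point of the count matter? The path begins at a minimum of its own. Counted from there, the saddle point has a barrier in electronic energy above the minimum at the reactant end of the path at ωB97M-V/def2-TZVP//B3LYP-D3(BJ)/def2-SVP in the gas phase that comes to 9.7 kcal/mol.

What does the level of theory do to the climb? With the saddle point and the minima on both sides kept as optimised at B3LYP-D3(BJ)/def2-SVP, the barrier in electronic energy above the reactant at its lowest located minimum in the gas phase comes to 10.7 kcal/mol at B3LYP-D3(BJ)/def2-SVP, 10.1 kcal/mol at M06-2X/def2-TZVP, 9.7 kcal/mol at PBE0-D3(BJ)/def2-SVP and 9.8 kcal/mol at ωB97M-V/def2-TZVP. For the first comparison, going from B3LYP-D3(BJ)/def2-SVP to M06-2X/def2-TZVP//B3LYP-D3(BJ)/def2-SVP, in electronic energy in the gas phase, moves the barrier, counted from the reactant at its lowest located minimum, by 0.7 kcal/mol, which counts as about the same. For the second, going from B3LYP-D3(BJ)/def2-SVP to PBE0-D3(BJ)/def2-SVP//B3LYP-D3(BJ)/def2-SVP, in electronic energy in the gas phase, lowers the barrier, counted from the reactant at its lowest located minimum, by 1.1 kcal/mol.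

Where does the step lead? It ends at `CB(C)OCCc1ccc(C(F)(F)F)cc1`. The step has a -49.5 kcal/mol reaction energy in electronic energy between the minima at the two ends of the path at ωB97M-V/def2-TZVP//B3LYP-D3(BJ)/def2-SVP in the gas phase. The geometry's own level gives a -49.7 kcal/mol reaction energy in electronic energy between the minima at the two ends of the path at B3LYP-D3(BJ)/def2-SVP in the gas phase. The separate molecules show a -49.4 kcal/mol reaction energy in electronic energy between the separate, relaxed molecules of the two sides at ωB97M-V/def2-TZVP//B3LYP-D3(BJ)/def2-SVP in the gas phase. The blind forecast of -38.0 kcal/mol for the reaction energy in electronic energy between the separate, relaxed molecules of the two sides at ωB97M-V/def2-TZVP//B3LYP-D3(BJ)/def2-SVP in the gas phase lies 11.4 kcal/mol over the calculated value.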